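`C[N@+:5](c1ccc(Cl)cc1)([CH2:8][C:3]#[CH:9])[O-:2]`

Which bonds change in the step drawn here, and where does its barrier stand within its class? Four groups sit on the reacting nitrogen N5 of `C[N@+:5](c1ccc(Cl)cc1)([CH2:8][C:3]#[CH:9])[O-:2]`: a methyl group, a para-chlorophenyl group, the oxide oxygen O2 and the methylene carbon C8, and C8 carries the alkyne C3 and C9, with C9 at the terminal position bearing one hydrogen. The product is `C[N:5](c1ccc(Cl)cc1)[O:2][CH:9]=[C:3]=[CH2:8]`. The step drawn here, read from left to right, is a [2,3] shift of propargylamine N-oxides to O-allenyl hydroxylamines. In the reactant, N5 bears a formal positive charge and O2 a formal negative charge, and the four different groups make N5 a stereocentre as drawn. The new bond C9-O2 forms between the oxide oxygen and the terminal alkyne carbon, and C8-N5 breaks. C3-C8, a single bond in the reactant, is a double bond in the product, and C9-C3, a triple bond in the reactant, is a double bond there too. C3 is now the central carbon of an allene, with C8 as its methylene end and C9 as the end that carries O2. N5 and O2 have no formal charge in the product.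
Every structure stays as optimised in the gas phase; a solvent model changes the energy alone; the barriers told here are electronic energies, all at B3LYP-D3(BJ)/def2-SVP; each barrier stands above the reactant at its lowest located minimum. In the gas phase this step's barrier is 12.7 kcal/mol; in a conductor-like polarizable continuum model of toluene it is 13.9 kcal/mol, and the shift is +1.2 kcal/mol. With 36 steps of this class counted, the median of the shifts is +1.6 kcal/mol, and +1.1 kcal/mol to +2.5 kcal/mol is the span of eight in ten; this step is one of the counted; it lies within that span. As for a further step of this class, its barrier in the gas phase plus 1.6 kcal/mol stands for the one in the conductor-like model of toluene; the margin that goes with the estimate is 0.9 kcal/mol (so far does the span reach from its median); such a margin leaves the continuum model's own error aside; the margin of this class is larger than half of its median shift (0.9 kcal/mol against 1.6 kcal/mol): in eight of ten counted steps the barrier shifts the same way, by +1.1 kcal/mol at one end and +2.5 kcal/mol at the other, so the class gives the direction and not the size. On the present step 12.7 kcal/mol plus 1.6 kcal/mol comes out at 14.3 kcal/mol, beside 13.9 kcal/mol computed in the conductor-like model of toluene, and that leaves 0.4 kcal/mol, inside the margin; with nothing added the gap would be 1.2 kcal/mol. B3LYP-D3(BJ)/def2-SVP puts this step's gas-phase barrier too low: on the same geometries ωB97M-V/def2-TZVP gives 22.7 kcal/mol.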